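Start at the reactant end of the path and take nothing on trust, the drawing included. The reaction as drawn is `Clc1ccc([C:2]([CH2:5][C:4](=[O:9])[O-:6])=[O:8])cc1>>[O:9]=[C:4]=[O:6].Clc1ccc([C:2](=[CH2:5])[O-:8])cc1`. As drawn, from left to right, this step is a loss of carbon dioxide from a beta-keto carboxylate. Read the left side atom by atom. C4 bears O9 and O6, with the negative charge drawn on O6. C4 is joined to the methylene carbon C5, and C5 is joined to C2. C2 bears O8 and a benzene ring with chlorine at the para position. Now the right side. C4 stands in a separate molecule, with O9 and O6 as its only neighbours. C5 has become a methylene end on C2, and the negative charge is drawn on O8. One bond breaks as drawn: C4-C5. No new bond joins two atoms that were apart. In the drawing, C5-C2 rises to a double bond, C2-O8 drops to a single bond and O6-C4 rises to a double bond.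

A drawing carries no energies and no distances. For those the calculation has to speak. Unless the sentence names something else, read every energy as electronic energy at B3LYP-D3(BJ)/ma-def2-SVP (with p functions on hydrogen) in a conductor-like polarizable continuum model of water and every barrier as measured from the minimum at the reactant end of the path; the geometries were optimised in that medium too. By bond order is meant the Wiberg bond order in the IAO basis, by charge the IAO charge.

Take C4-C5 at the start of the stretch: how long is it, and what bond order does it have? In the calculation, the point at 2% of the stretch of the path in which the bonds change has an electronic energy at B3LYP-D3(BJ)/ma-def2-SVP (with p functions on hydrogen) in a conductor-like polarizable continuum model of water of 2.2 kcal/mol above the minimum at the reactant end of the path, with 1.64 Å for C4-C5 (bond order 0.85). A sceptic asks next where the middle of that change falls: at what place on the way is C4-C5 halfway gone? C4-C5 is half changed at 46% of the stretch of the path in which the bonds change. The path has a single stage.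

How high does the path go on its way to breaking C4-C5? The climb comes out as a barrier of 23.9 kcal/mol in electronic energy above the minimum at the reactant end of the path at B3LYP-D3(BJ)/ma-def2-SVP (with p functions on hydrogen) in a conductor-like polarizable continuum model of water. Beside it stands a barrier of 23.5 kcal/mol in electronic energy above the minimum at the reactant end of the path at ωB97M-V/def2-TZVP//B3LYP-D3(BJ)/ma-def2-SVP (with p functions on hydrogen) in a conductor-like polarizable continuum model of water.

Where on the way does the transition state stand? The transition state lies at 78% of the stretch of the path in which the bonds change. And how far has the breaking bond gone, by its own measure, at that saddle point? At the transition state the breaking bond stands at 85% of its change in bond order; under 40% counts as early and over 60% as late, so it is late; the per cent of the stretch measures something else, the place on the way. What remains between C4 and C5 there, in ångström and in bond order? On the computed path, the point at 78% of the stretch of the path in which the bonds change has an electronic energy at B3LYP-D3(BJ)/ma-def2-SVP (with p functions on hydrogen) in a conductor-like polarizable continuum model of water of 23.9 kcal/mol above the minimum at the reactant end of the path, with 2.52 Å for C4-C5 (bond order 0.15). For the step as drawn, the calculation gives a reaction energy that comes to 22.1 kcal/mol in electronic energy between the minima at the two ends of the path at B3LYP-D3(BJ)/ma-def2-SVP (with p functions on hydrogen) in a conductor-like polarizable continuum model of water.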